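Which bonds change in `O=C[c:2]1[cH:7][cH:3]o[cH:8]1.C1CC1[CH:9]=[O:1]>>O=C[C:2]1=[CH:7][C@@H:3]2O[C@H:8]1[O:1][C@H:9]2C1CC1`, and how far is the energy of this step corrected?

The ring in which the bonds change holds six atoms, C3, C7, C2, C8, O1 and C9, and on the left side it is spread over two molecules. As drawn, from left to right, this step is a hetero-Diels-Alder reaction of a diene with a heterodienophile.

The first molecule, `O=C[c:2]1[cH:7][cH:3]o[cH:8]1`, is a furan with a formyl group on C2. Its four ring carbons are the diene, in the sequence C3, C7, C2, C8, and the furan oxygen joins the two ends, C3 and C8. The second molecule, `[O:1]=[CH:9]C1CC1`, is cyclopropanecarbaldehyde, and its carbonyl group, C9 and O1, is the heterodienophile. On the right stands one molecule, `O=C[C:2]1=[CH:7][C@@H:3]2O[C@H:8]1[O:1][C@H:9]2C1CC1`, a bicyclic acetal in which the furan oxygen now bridges C3 and C8 across the new six-membered ring.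

Two bonds are new on the product side: C3-C9 joins carbon to carbon, and C8-O1 joins carbon to oxygen. C9-O1 drops to a single bond. In the former furan, C3-C7 and C2-C8 each drop to a single bond, and C7-C2 rises to a double bond. C3 and C8 each carry one hydrogen. C9 carries one hydrogen and the cyclopropyl group. The formyl group stands on C2, the neighbour of C8, and C8 is the diene end that takes O1.

Energies, geometries and harmonic frequencies alike come from B3LYP-D3(BJ)/def2-SVP, gas phase; in this class two molecules become one; each reaction energy is the difference between the separate, relaxed molecules of the two sides: what the product side has, less what the reactant side has. The electronic reaction energy of this step, 9.5 kcal/mol, becomes 13.0 kcal/mol with zero-point energy: the correction amounts to +3.5 kcal/mol. The correction is a change in zero-point energy, the energy that every vibration keeps even at absolute zero: one molecule made from two has more vibrations than the two had together. Whatever the class, over 22,029 computed steps in which two molecules become one, the largest with 28 non-hydrogen atoms, the corrections centre on a median of +4.5 kcal/mol, with four in five between +3.4 kcal/mol and +5.6 kcal/mol; without a class to go by, the estimate is the electronic reaction energy plus 4.5 kcal/mol, give or take 1.1 kcal/mol. That margin comes from the classes counted, most of them cycloadditions, and holds less often outside them. Narrowed to this class (648 counted steps) the median correction is +5.0 kcal/mol and four in five fall between +3.4 kcal/mol and +5.7 kcal/mol; this step lies inside that range. With the class known, add 5.0 kcal/mol to a further step's electronic reaction energy to get the one with zero-point energy, with a margin of 1.6 kcal/mol, that range's farthest reach from its median; what the margin covers is the correction's spread, not the error of a reaction energy. Worked on this step, the rule by the count of molecules gives 14.0 kcal/mol; computed: 13.0 kcal/mol; 1.0 kcal/mol apart, inside the count's margin of 1.1 kcal/mol. By the class's median, 9.5 kcal/mol plus 5.0 kcal/mol, the estimate for this step is 14.5 kcal/mol: a gap of 1.5 kcal/mol to the computed 13.0 kcal/mol, inside the class's margin of 1.6 kcal/mol; of the two the rule by the count of molecules lands nearer.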